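`Fc1ccccc1[C:5]#[N+:1][S-:2].C1CC1[C:9]#[CH:7]`

We write two new bonds on the board, C5-C9 and S2-C7, and we cut no drawn connection between atoms: `Fc1ccccc1[C:5]#[N+:1][S-:2].C1CC1[C:9]#[CH:7]>>Fc1ccccc1-[c:5]1[n:1][s:2][cH:7][c:9]1C1CC1`. The step drawn here, read from left to right, is a 1,3-dipolar cycloaddition of a nitrile sulfide to an alkyne.

Let us take the left side atom by atom, unhurried. In `Fc1ccccc1[C:5]#[N+:1][S-:2]`, C5 is triple-bonded to N1, N1 carries a formal positive charge, and S2, at the other end of that chain, carries a formal negative charge. C5 also bears the fluorophenyl group, with the fluorine on the ring carbon next door to the point of attachment. In `[CH:7]#[C:9]C1CC1`, C9 and C7 share the triple bond; C9 bears the cyclopropyl ring, and C7 bears a single hydrogen.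

Now the right side. In `Fc1ccccc1-[c:5]1[n:1][s:2][cH:7][c:9]1C1CC1`, the atoms C5, N1, S2, C7 and C9 stand in one ring. The fluorophenyl group stays on C5, the cyclopropyl ring stays on C9, and the hydrogen stays on C7. S2 is joined to N1 and to C7, and C5 is joined to N1 and to C9. C5-N1 and C9-C7, drawn triple on the left, now lie inside that ring. Nothing leaves: every atom on the left turns up again on the right.

Two things stay open on this board: the height of the climb, and the place of its top along the path. We agree on our terms at this stage. Throughout, barriers are counted from the complex of the two partners; unless something else is named they are given in electronic energy, in the gas phase, at B3LYP-D3(BJ)/def2-SVP. Likewise, by bond order is meant the Wiberg bond order in the IAO basis.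

The path has a single stage. We keep our eyes on C5-C9 and S2-C7, the two pairs of atoms that have to end up bonded. 2% into the stretch of the path in which the bonds change, the electronic energy at B3LYP-D3(BJ)/def2-SVP in the gas phase stands at 10.6 kcal/mol above the complex of the two partners; C5-C9 is 2.64 Å long (bond order 0.06), S2-C7 is 2.85 Å long (0.08).

Where along this stretch does the transition state lie? The transition state lies at 24% of the stretch of the path in which the bonds change. Judged by how far the bond changes have come, the transition state is early.

How high is the barrier at that transition state? The calculation gives the step a barrier of 15.2 kcal/mol in electronic energy above the complex of the two partners at B3LYP-D3(BJ)/def2-SVP in the gas phase. Beside it stands a barrier of 17.5 kcal/mol in electronic energy above the complex of the two partners at ωB97M-V/def2-TZVP//B3LYP-D3(BJ)/def2-SVP in the gas phase.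

What do C5-C9 and S2-C7 look like at the next point we mark on the board? 26% into the stretch of the path in which the bonds change, the electronic energy at B3LYP-D3(BJ)/def2-SVP in the gas phase stands at 15.2 kcal/mol above the complex of the two partners; C5-C9 is 2.30 Å long (bond order 0.25), S2-C7 is 2.65 Å long (0.27). The point at 26% of that stretch is not the path's end: its energy stands 85.8 kcal/mol above the minimum at the product end of the path. The computed step has a reaction energy of -70.6 kcal/mol in electronic energy between the minima at the two ends of the path at B3LYP-D3(BJ)/def2-SVP in the gas phase. B3LYP-D3(BJ)/def2-SVP puts this step's reaction energy too high: on the same geometries ωB97M-V/def2-TZVP gives -79.6 kcal/mol.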